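I start with what is drawn. `[O:8]=[C:7]=[CH:9][C:4](=[O:3])C(F)(F)F` has a trifluoromethyl group on C4. `C[C:4](=[O:3])[CH:9]=[C:7]=[O:8]` has a methyl group on C4. That is the one change. From C4 on, both molecules run the same way: C4 carries O3 as a carbonyl oxygen, then comes C9, then C7 with O8 as the ketene end. The partner is the same ketone in both, `C[C:1](=[O:10])CCC#N`, with a methyl group and a cyano-bearing chain on C1 and with O10 as its carbonyl oxygen.

Now the step itself, with the trifluoromethyl member as my drawing: `FC(F)(F)[C:4]([CH:9]=[C:7]=[O:8])=[O:3].C[C:1](CCC#N)=[O:10]>>C[C@:1]1(CCC#N)[O:3][C:4](C(F)(F)F)=[CH:9][C:7](=[O:8])[O:10]1`. I read it atom by atom. O3 ends up bonded to C1. O10 ends up bonded to C7. So O3-C1 is a new bond and C7-O10 is a new bond. The drawn product has a six-membered ring. The methyl member is drawn the same way.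

Where does the changed group stand? It stands on C4, and C4 is bonded to O3, one end of a new bond. I commit to that: the group sits next to a forming bond, on an atom that forms no new bond itself.

The forecaster reasoned that the ketone would come in as a weak oxygen nucleophile. It reasoned that the barrier would depend chiefly on how electrophilic the ketene was. The forecaster expected a methyl group to donate into the carbonyl and make the ketene a poorer electrophile. The forecaster expected a trifluoromethyl group to withdraw electrons and make C7 more electrophilic. The forecaster concluded that the trifluoromethyl member should have the lower barrier and guessed a size for the gap.

The level is ωB97M-V/def2-TZVP//B3LYP-D3(BJ)/def2-SVP in the gas phase and the energies are given in electronic energy, unless something else is named; a barrier is counted from the separated molecules. On the order of the two members, the blind forecast that the trifluoromethyl member would have the lower barrier holds: the barrier in electronic energy above the separated molecules at ωB97M-V/def2-TZVP//B3LYP-D3(BJ)/def2-SVP in the gas phase for the trifluoromethyl member, 0.8 kcal/mol, is lower than that for the methyl member, 4.0 kcal/mol. The blind forecast of 3.5 kcal/mol for the gap by which the trifluoromethyl member would lie below the other, both barriers taken in electronic energy above the separated molecules at ωB97M-V/def2-TZVP//B3LYP-D3(BJ)/def2-SVP in the gas phase, came out 0.3 kcal/mol too large, which counts as a hit.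

From the trifluoromethyl member to the methyl member, the barrier in electronic energy above the separated molecules at ωB97M-V/def2-TZVP//B3LYP-D3(BJ)/def2-SVP in the gas phase of the methyl member lies 3.2 kcal/mol above that of the trifluoromethyl member. I fix that number and turn to the transition states. The charges are IAO charges and the bond orders are of Wiberg's kind, in the IAO basis, at B3LYP-D3(BJ)/def2-SVP. The transition state is early in both members.

I take the atoms of the new bonds now. The two members are about the same in the mean share of their change in bond order that the two forming bonds have made, the charge on O3, the charge on C7 and the charge on C1, all at the transition state. That leaves the ketone oxygen. For this atom, the charge on O10 at the transition state of the methyl member, -0.41 e, is more negative than that at the transition state of the trifluoromethyl member, -0.38 e.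

How evenly do O3-C1 and C7-O10 form? The synchronicity at the transition state of the methyl member, 0.74, is larger than that at the transition state of the trifluoromethyl member, 0.58.

Where does the step end? I have both drawn products in hand. The reaction energy in electronic energy between the separate, relaxed molecules of the two sides at ωB97M-V/def2-TZVP//B3LYP-D3(BJ)/def2-SVP in the gas phase for the methyl member, -29.2 kcal/mol, is lower than that for the trifluoromethyl member, -28.1 kcal/mol.

One last check on the two barriers. The barrier in electronic energy above the separated molecules at B3LYP-D3(BJ)/def2-SVP in the gas phase for the methyl member, -2.0 kcal/mol, is higher than that for the trifluoromethyl member, -5.4 kcal/mol.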